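`C[N:5]=[N+:7]=[N-:4].NC(=O)[CH:3]=[CH2:1]>>C[N:5]1[N:7]=[N:4][C@H:3](C(N)=O)[CH2:1]1`

`C=C[N:5]=[N+:7]=[N-:4].NC(=O)[CH:3]=[CH2:1]>>C=C[N:5]1[N:7]=[N:4][C@H:3](C(N)=O)[CH2:1]1`

As drawn, from left to right, either reaction is a 1,3-dipolar cycloaddition of an azide to an alkene.

Same in both the methyl member and the vinyl member: the alkene partner is acrylamide, with C1 as its methylene end and C3 as the alkene carbon carrying the primary amide group. The azide chain runs N5, N7, N4, with the formal positive charge on the middle atom N7 and the formal negative charge on the terminal atom N4. N5 is the substituted end. Two bonds form in each reaction: N5-C1 and N4-C3. C1-C3 drops to a single bond, and N5-N7 drops to a single bond. No bond is drawn as breaking outright. N7 and N4 are drawn with a double bond on both sides of the arrow.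

The one group that changes sits on N5: a methyl group in the methyl member, a vinyl group in the vinyl member. N5 gains a bond here, so the changed group stands directly on a reacting atom. Each product is a neutral five-membered ring of N5, N7, N4, C3 and C1, with the amide on the stereocentre C3. The vinyl member's product has its carbon-carbon double bond outside the ring, on N5.

The two barriers have one kind of zero: the separated molecules; each structure is the one optimised at B3LYP-D3(BJ)/def2-SVP, whatever the level of its energy; gaps of 1.0 kcal/mol or less are left uncalled; electronic energy and the gas phase hold for every barrier here.

At M06-2X/def2-TZVP the calculation gives 16.0 kcal/mol for the methyl member and 18.7 kcal/mol for the vinyl member; the methyl member's is the lower by 2.7 kcal/mol.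

At ωB97M-V/def2-TZVP, the methyl member has a barrier of 14.2 kcal/mol and the vinyl member one of 16.6 kcal/mol: the methyl member has the lower one, by 2.4 kcal/mol.

Set against M06-2X/def2-TZVP, ωB97M-V/def2-TZVP moves the methyl member's barrier by -1.8 kcal/mol and the vinyl member's by -2.1 kcal/mol; the gap, the vinyl member's barrier less the methyl member's, goes from +2.7 kcal/mol to +2.4 kcal/mol: a move of 0.3 kcal/mol.

Among 490 counted pairs that 505 reactions of the class form, a gap moves by 0.2 kcal/mol in the median where a barrier moves by 2.3 kcal/mol (sizes alone), and by 0.4 kcal/mol or less in eight pairs of ten; the order that is called at M06-2X/def2-TZVP, in 271 pairs, stands at ωB97M-V/def2-TZVP in 256, is turned round in none and is too close to call in 15; this pair is one of those counted.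

Turning to a further pair of the class, take the gap at M06-2X/def2-TZVP as the estimate of the gap at ωB97M-V/def2-TZVP, usually to within 0.4 kcal/mol; a barrier by itself moves by 2.3 kcal/mol in the median, at least twice as far as a gap (0.2 kcal/mol); these numbers are on the change of level alone, not on how true either level is.

This pair's gap moves by 0.3 kcal/mol, within the 0.4 kcal/mol that eight of ten keep; the pair's order holds: the methyl member has the lower barrier at M06-2X/def2-TZVP and at ωB97M-V/def2-TZVP.

How often such an estimate holds was counted on some computed cases of the class; for further cases it may hold less often.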